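`C[O:7][C:5][O:2]C.C[SiH:1](C)C`

Notes on this step, for later. C5 carries two methoxy groups, bound through O7 and O2, and nothing else. Si1 carries three methyl groups and H1. Drawn out with labels: `C[O:7][C:5][O:2]C.C[SiH:1](C)C>>C[O:7][C@@H:5]([O:2]C)[Si:1](C)(C)C`. As drawn, from left to right, this step is an insertion of a singlet carbene into the Si-H bond of a hydrosilane. Two bonds form, C5-Si1 and C5-H1, and Si1-H1 breaks.

Before any numbers, the reasoning from the structures alone. The forecaster pictured a closed-shell carbene stabilized by lone pairs from both oxygens. The forecaster expected a three-center transition state. The lone pair on C5 would approach Si1 while H1 would start to migrate to carbon. The forecaster judged the silicon-hydrogen bond weak and well polarized, and expected that to help. The forecaster reasoned that C5 would give up much of its stabilization on pyramidalizing. A real barrier should remain all the same. For the energy of the whole step, the forecaster reasoned that making two bonds at the cost of one would by itself be strongly downhill. It expected the lost methoxy stabilization to weigh against that. The net step should still be clearly exothermic.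

Now the calculation. For my own bookkeeping, what follows is electronic energy at ωB97M-V/def2-TZVP on geometries from B3LYP-D3(BJ)/def2-SVP in the gas phase wherever nothing else is named, with each barrier counted from the separated molecules. The saddle point sits at a barrier of 16.1 kcal/mol in electronic energy above the separated molecules at ωB97M-V/def2-TZVP//B3LYP-D3(BJ)/def2-SVP in the gas phase. The blind forecast of 18.0 kcal/mol for the barrier in electronic energy above the separated molecules at ωB97M-V/def2-TZVP//B3LYP-D3(BJ)/def2-SVP in the gas phase was 1.9 kcal/mol too high, which counts as a hit.

Recounted from the other zero, the same saddle point stands at a barrier of 20.1 kcal/mol in electronic energy above the complex of the two partners at ωB97M-V/def2-TZVP//B3LYP-D3(BJ)/def2-SVP in the gas phase. Next, the geometry's own level, and how far apart the two zeros lie there. Counted from the complex of the two partners the barrier in electronic energy at B3LYP-D3(BJ)/def2-SVP in the gas phase is 5.8 kcal/mol higher than counted from the separated molecules. Keep basis-set superposition in mind: with a double-zeta basis, partners that sit close use each other's basis functions, so the complex and the saddle point both come out a few kcal/mol too low relative to the separated molecules.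

Now I keep the geometries fixed and change the level. With the saddle point and the minima on both sides kept as optimised at B3LYP-D3(BJ)/def2-SVP, the barrier in electronic energy above the separated molecules in the gas phase comes to 13.6 kcal/mol at B3LYP-D3(BJ)/def2-SVP, 14.9 kcal/mol at M06-2X/def2-TZVP, 14.8 kcal/mol at ωB97X-D/def2-SVP, 16.3 kcal/mol at ωB97X-D/def2-TZVP and 16.1 kcal/mol at ωB97M-V/def2-TZVP. Each entry can also be written as a shift, and I note them one at a time. Here, in electronic energy in the gas phase, the change from B3LYP-D3(BJ)/def2-SVP to M06-2X/def2-TZVP//B3LYP-D3(BJ)/def2-SVP raises the barrier, counted from the separated molecules, by 1.3 kcal/mol. Likewise, in electronic energy in the gas phase, the change from B3LYP-D3(BJ)/def2-SVP to ωB97X-D/def2-SVP//B3LYP-D3(BJ)/def2-SVP raises the barrier, counted from the separated molecules, by 1.2 kcal/mol. And in electronic energy in the gas phase, the change from B3LYP-D3(BJ)/def2-SVP to ωB97X-D/def2-TZVP//B3LYP-D3(BJ)/def2-SVP raises the barrier, counted from the separated molecules, by 2.7 kcal/mol.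

Solvent comes last, with four continuum settings. Going from the gas phase to a conductor-like polarizable continuum model of toluene at B3LYP-D3(BJ)/def2-SVP, in electronic energy, raises the barrier, counted from the separated molecules, by 1.7 kcal/mol, while going from the gas phase to the SMD (solvation model based on density) continuum model of toluene at B3LYP-D3(BJ)/def2-SVP, in electronic energy, moves the barrier, counted from the separated molecules, by 0.0 kcal/mol, which counts as about the same. Going from the gas phase to a conductor-like polarizable continuum model of acetonitrile at B3LYP-D3(BJ)/def2-SVP, in electronic energy, raises the barrier, counted from the separated molecules, by 3.1 kcal/mol, and going from the gas phase to the SMD (solvation model based on density) continuum model of acetonitrile at B3LYP-D3(BJ)/def2-SVP, in electronic energy, raises the barrier, counted from the separated molecules, by 1.8 kcal/mol.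

Last, where the step leads. The path ends with a reaction energy of -38.0 kcal/mol in electronic energy between the minima at the two ends of the path at ωB97M-V/def2-TZVP//B3LYP-D3(BJ)/def2-SVP in the gas phase. The geometry's own level gives a reaction energy of -39.0 kcal/mol in electronic energy between the minima at the two ends of the path at B3LYP-D3(BJ)/def2-SVP in the gas phase. The separated sides give a reaction energy of -42.0 kcal/mol in electronic energy between the separate, relaxed molecules of the two sides at ωB97M-V/def2-TZVP//B3LYP-D3(BJ)/def2-SVP in the gas phase. The blind forecast of -42.0 kcal/mol for the reaction energy in electronic energy between the separate, relaxed molecules of the two sides at ωB97M-V/def2-TZVP//B3LYP-D3(BJ)/def2-SVP in the gas phase was exactly right, which counts as a hit.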